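Which groups sit on the reacting atoms in `CN(C)C(=O)[C@H:1]1[CH2:6][O:5][C:7]1=O>>CN(C)C(=O)[CH:1]=[CH2:6].O=[C:7]=[O:5]`? C1 carries the dimethylamide group, attached through that group's carbonyl carbon, and it also bears one hydrogen. C6 is a methylene carbon with two hydrogens. O5 is an oxygen bonded to C6 and C7. C7 is a carbonyl carbon, and its carbonyl oxygen stands outside the ring.

What ring do these atoms make? Follow the connections from C1 to C6, then to O5, then to C7 and back to C1: the drawn ring has four members. It is a lactone, with the ester link O5-C7 inside the ring. The dimethylamide group hangs on this ring as a substituent at C1, next to the ring carbonyl carbon C7.

Which bonds must change to reach the products? Two bonds break: C1-C7 and C6-O5. These two ring bonds share no atom, so the ring comes apart into two fragments. The two remaining ring bonds change as well: C1-C6 rises to a double bond, and O5-C7 rises to a double bond. No bond of the dimethylamide group changes as drawn.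

What does each fragment become? C7 leaves with O5 and its carbonyl oxygen, and these three atoms make carbon dioxide, `O=[C:7]=[O:5]`. C7 then has two oxygens as its only neighbours. C1 and C6 stay with the amide as the alkene `[CH2:6]=[CH:1]C(=O)N(C)C`, in which C6 is the methylene end and C1 bears the dimethylamide group. C1 has four different neighbours in the reactant and three in the alkene, and the stereocentre drawn at C1 is gone. At the saddle point between these two sides, the amide carbonyl group is s-cis to the forming C1-C6 double bond.

How high is the barrier of this step, and how far does it differ from one setting to another?

No structure was relaxed in a solvent: each number there rests on single points at the gas-phase geometries and is set against the gas phase; energies are electronic, at B3LYP-D3(BJ)/def2-SVP, the barrier counted from the minimum at the reactant end of the path; 0.5 kcal/mol or less counts as about the same. The calculation gives this step a barrier of 37.5 kcal/mol in the gas phase. For acetonitrile, the conductor-like model lowers the barrier by 0.5 kcal/mol; SMD lowers it by 0.3 kcal/mol: both count as about the same as in the gas phase. For toluene, the conductor-like model lowers the barrier by 0.3 kcal/mol; SMD leaves it unchanged to the tenth of a kcal/mol: both count as about the same as in the gas phase. Between the two solvents in the conductor-like model the barrier differs by 0.2 kcal/mol, which counts as about the same.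

What do the reacting atoms show at the saddle point?

By charge is meant the IAO charge. The labelled atoms are the four ring atoms C1, C6, O5 and C7 as drawn, where C1-C7 and C6-O5 break and where C1-C6 and O5-C7 rise to double bonds. At the transition state the labelled atoms bear 0.26 e more charge, signs aside, than at the reactant end of the path. Take 100 steps computed alike whose labelled atoms bear over 0.10 e more charge, signs aside, at the transition state: acetonitrile in the conductor-like model lowers the barrier in 64 of them, leaves it about the same in 21 and raises it in 15; this step is among the 21 with about the same barrier; in SMD acetonitrile leaves this step's barrier about the same.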